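The bonds to be made and broken can be read from the labelled equation `C[C:9](C)=[S+:6][O-:5].FC(F)(F)[C:2]#[CH:3]>>C[C:9]1(C)[S:6][O:5][CH:3]=[C:2]1C(F)(F)F`. As drawn, from left to right, this step is a 1,3-dipolar cycloaddition of a sulfine (a thiocarbonyl oxide) to an alkyne. On the left stand two molecules. The sulfine `C[C:9](C)=[S+:6][O-:5]` is a chain of three atoms, C9, S6 and O5: C9-S6 is drawn as a double bond, S6 bears a formal positive charge, O5 bears a formal negative charge, and C9 carries two methyl groups. The alkyne `[CH:3]#[C:2]C(F)(F)F` is terminal: C2-C3 is a triple bond, C3 carries a hydrogen and C2 a trifluoromethyl group. On the right stands one molecule, `C[C:9]1(C)[S:6][O:5][CH:3]=[C:2]1C(F)(F)F`, with a five-membered ring of C9, S6, O5, C3 and C2, and with no formal charges. Two bonds form, and each links the two molecules of the left side: C9-C2 joins the carbon end of the sulfine to the alkyne carbon bearing the trifluoromethyl group, and O5-C3 joins its oxygen end to the terminal alkyne carbon. No bond is drawn as broken outright. C9-S6 drops to a single bond, and C9 is a saturated ring carbon on the right. C2-C3, a triple bond on the left, is a double bond on the right. Both reaction energies are differences between the separate, relaxed molecules of the two sides, product side less reactant side; everything here is at B3LYP-D3(BJ)/def2-SVP in the gas phase, the geometries and harmonic frequencies too; the class is one in which two molecules become one. The correction of this step is +4.6 kcal/mol: its reaction energy is -68.0 kcal/mol in electronic energy and -63.4 kcal/mol with zero-point energy. Joining two molecules into one turns part of their free motion into vibrations; each vibration holds zero-point energy even at absolute zero, and the product side carries more of that energy. Across all classes, over 22,029 computed steps in which two molecules become one (none larger than 28 non-hydrogen atoms), +4.5 kcal/mol is the median correction, and from +3.4 kcal/mol to +5.6 kcal/mol lie four in five; for a similar step of a class not counted here: add 4.5 kcal/mol to its electronic reaction energy; margin 1.1 kcal/mol. That count is mostly of cycloadditions, though, and a whole class of any kind can lie outside its margin. Set apart as this class, 679 counted steps show a median correction of +4.3 kcal/mol, with +3.8 kcal/mol to +4.8 kcal/mol for four in five; the step told here stands inside that range. The finer rule puts the reaction energy with zero-point energy of a further step of the class at its electronic reaction energy plus 4.3 kcal/mol, margin 0.5 kcal/mol, as far as that range reaches from the median; what the margin covers is the correction's spread, not the error of a reaction energy. On this step the coarser rule gives -63.5 kcal/mol against -63.4 kcal/mol computed: 0.1 kcal/mol apart, inside the coarser rule's margin of 1.1 kcal/mol. The class's rule, worked likewise: -68.0 kcal/mol plus 4.3 kcal/mol gives -63.7 kcal/mol, 0.3 kcal/mol from the computed -63.4 kcal/mol, inside the class's margin of 0.5 kcal/mol; of the two the rule by the count of molecules lands nearer. A basis as small as def2-SVP describes oxidised sulfur poorly. With the geometries unchanged, a better level, ωB97M-V/def2-TZVP, gives this step an electronic reaction energy of -55.3 kcal/mol.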